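A: In `C[C:3]1=[C:10](c2ccncc2)[CH2:11][CH:5]=[CH:4][CH2:9]1>>C[c:3]1[c:10](-c2ccncc2)[cH:11][cH:5][cH:4][cH:9]1.[H][H]` the methyl group sits on C3, next to C9, and the pyridyl ring sits on C10, next to C11.

B: And the reacting atoms themselves?

A: The ring has six carbon atoms. C9 and C11 are its two saturated carbons and stand opposite each other. H9 sits on C9 and H11 sits on C11. C9-H9 and H11-C11 break, and H11-H9 forms.

B: Name the step.

A: The step drawn here, read from left to right, is a loss of dihydrogen from a cyclohexa-1,4-diene to an arene.

B: What could be foreseen from the structures alone?

A: The forecaster reasoned that two carbon-hydrogen bonds would have to stretch before the new bond paid the cost back. The forecaster reasoned that both groups sat on double-bond carbons and should shift the barrier of the parent ring little. The forecaster thought that their mild effects should roughly cancel.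

B: And the two breaking bonds?

A: The forecaster expected the bonds at C9 and C11 to lengthen in step because the ring would be nearly symmetric. The small difference between the two methylene ends should be too slight to stagger them. The forecaster reasoned that a modestly downhill step should put the saddle roughly midway. The path should run as one continuous stage.

B: Which energies and bond orders do we use?

A: For the energies, barriers are counted from the minimum at the reactant end of the path; unless something else is named they are given in electronic energy, in the gas phase, at B3LYP-D3(BJ)/def2-SVP. Also, bond orders are Wiberg bond orders in the IAO basis.

B: Take H11-H9, H11-C11 and C9-H9 as the three bonds to watch. Where do they stand at the first point?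

A: 1% into the stretch of the path in which the bonds change, the electronic energy at B3LYP-D3(BJ)/def2-SVP in the gas phase stands at 19.7 kcal/mol above the minimum at the reactant end of the path; H11-H9 is 1.62 Å long (bond order 0.04), H11-C11 is 1.15 Å long (0.87), C9-H9 is 1.15 Å long (0.86).

B: Where does the transition state lie?

A: The transition state lies at 35% of the stretch of the path in which the bonds change. On its position, the blind forecast that the transition state would be central holds: the three forming and breaking bonds have made 48% of their change in bond order at the transition state, on average: by that measure (under 40% early, over 60% late) it is central; where it lies on the way, in per cent of the stretch, is another measure.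

B: How high is that saddle?

A: The calculation gives a barrier of 49.1 kcal/mol in electronic energy above the minimum at the reactant end of the path at ωB97M-V/def2-TZVP//B3LYP-D3(BJ)/def2-SVP in the gas phase. The path itself carries a barrier of 45.1 kcal/mol in electronic energy above the minimum at the reactant end of the path at B3LYP-D3(BJ)/def2-SVP in the gas phase. The blind forecast of 44.0 kcal/mol for the barrier in electronic energy above the minimum at the reactant end of the path at B3LYP-D3(BJ)/def2-SVP in the gas phase came out 1.1 kcal/mol too low, which counts as a hit.

B: What of C9-H9 and H11-C11, the two bonds that break?

A: Along the path C9-H9 and H11-C11 change together. For the sequence of the bonds, the blind forecast that the two bonds would change together along the path is left without a verdict here. And on the shape of the path, the forecast that the path would run in one stage holds: the path runs in one stage.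

B: What do H11-H9, H11-C11 and C9-H9 look like further along?

A: 95% into the stretch of the path in which the bonds change, the electronic energy at B3LYP-D3(BJ)/def2-SVP in the gas phase stands at 21.4 kcal/mol above the minimum at the reactant end of the path; H11-H9 is 0.77 Å long (bond order 0.93), H11-C11 is 2.10 Å long (0.05), C9-H9 is 2.10 Å long (0.05). The point at 95% of that stretch is not the path's end: its energy stands 23.8 kcal/mol above the minimum at the product end of the path. The calculation finds a -2.4 kcal/mol reaction energy in electronic energy between the minima at the two ends of the path at B3LYP-D3(BJ)/def2-SVP in the gas phase.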